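`C[C:1]1(C)[C:5](=O)[N:9]1[C:6](N)=O`

Student: What happens to this ring-opening rearrangement when the hydrogen on C1 is replaced by a methyl group?

Tutor: Begin with the one change. In the methyl member the reactant is `C[C:1]1(C)[C:5](=O)[N:9]1[C:6](N)=O`, and in the hydrogen member it is `C[CH:1]1[C:5](=O)[N:9]1[C:6](N)=O`. C1 is a ring carbon, and in the methyl member it carries two methyl groups, while in the hydrogen member it carries one methyl group and one hydrogen. Everything else is the same: a ring of three atoms made of C1, C5 and N9, with an oxygen double-bonded to C5 and a carbamoyl group attached to N9 through C6.

Now read the reaction, written out for the methyl member: `C[C:1]1(C)[C:5](=O)[N:9]1[C:6](N)=O>>C[C:1](C)([C:6](N)=O)[N:9]=[C:5]=O`. C1-C6 forms. C1-C5 breaks, which opens the ring. N9-C6 breaks, and the carbamoyl group stands on carbon in the product. The product has an isocyanate group built from N9 and C5. The reacting atoms C1, C5, N9 and C6 make a ring of four atoms at the saddle point.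

Where does the changed group sit? It sits directly on C1, an atom that takes part in one forming bond and one breaking bond. That leaves open questions. How high is the barrier in each member? How far has each bond at C1 changed at the saddle point? Where does the step finish in energy?

A word on conventions: unless something else is named, an energy here is an electronic energy at B3LYP-D3/TZVP in the gas phase, and a barrier is counted from the reactant as the data set optimised it on its own. The energies are the RGD1 data set's own, at B3LYP-D3/TZVP; the set assigned each saddle point to its reaction with a trained classifier and reports no path followed from any of them at a DFT level; bond orders and charges are ours, at B3LYP-D3(BJ)/def2-SVP on the data set's geometries.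

For the barrier, the calculation gives this result: from the hydrogen member to the methyl member the barrier in electronic energy at B3LYP-D3/TZVP in the gas phase (above the reactant as the data set optimised it on its own) goes up by 1.4 kcal/mol, from 60.2 kcal/mol to 61.6 kcal/mol.

Next, the two saddle points. To be clear on terms, by bond order is meant the Wiberg bond order in the IAO basis, at B3LYP-D3(BJ)/def2-SVP on the data set's geometries. The bonds to ask about are those at C1. For the ring bond, the calculation finds that the share of its change in bond order that C1-C5 has made at the transition state of the methyl member, 22%, is larger than that at the transition state of the hydrogen member, 16%. Within the methyl member, at the transition state of the methyl member, C1-C6 is further along than C1-C5, and N9-C6 is further along than C1-C5 at the transition state of the methyl member. In that same member, at the transition state of the methyl member, N9-C6 and C1-C6 are about equally far along. Within the hydrogen member, at the transition state of the hydrogen member, C1-C5 is less advanced than C1-C6, and at the transition state of the hydrogen member, N9-C6 is further along than C1-C5.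

What about the distances? For one member, C1-C6 at the transition state of the methyl member, 1.85 Å, is longer than C1-C5, 1.54 Å. For the other, C1-C5 at the transition state of the hydrogen member, 1.53 Å, is shorter than C1-C6, 1.84 Å. Setting the remaining quantities side by side, the two members are about the same in the C1-C6 distance, the C1-C5 distance, the N9-C6 distance, the share of its change in bond order that C1-C6 has made and the share of its change in bond order that N9-C6 has made, all at the transition state. On the position of the saddle point, the transition state is central in both members.

Finally, the product side: the reaction energy in electronic energy at B3LYP-D3/TZVP in the gas phase (between the molecules of the two sides, each as the data set optimised it on its own) for the methyl member, -31.1 kcal/mol, is higher than that for the hydrogen member, -32.6 kcal/mol.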